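`C/[N:7]=[N+:1](\C)[N-:3]C(=O)C(F)(F)F.Cl[C:2]#[CH:8]>>C[N:7]1[N:1](C)[N:3](C(=O)C(F)(F)F)[CH:8]=[C:2]1Cl`

`C/[N:7]=[N+:1](\C)[N-:3]C1CCC1.Cl[C:2]#[CH:8]>>C[N:7]1[N:1](C)[N:3](C2CCC2)[CH:8]=[C:2]1Cl`

Taken from left to right as drawn, the one reaction is a 1,3-dipolar cycloaddition of an azimine to an alkyne and so is the other.

One group separates the two reactions: N3 of the azimine carries a trifluoroacetyl group in the trifluoroacetyl member and a cyclobutyl group in the cyclobutyl member. On the left-hand side of each reaction stand two separate molecules. One is the azimine, an open chain of three nitrogens, N7, N1 and N3, with a methyl group on N7 and another on N1, a double bond between N7 and N1, a formal plus charge on N1 and a formal minus charge on N3. The other is the alkyne, with chlorine on C2, hydrogen on C8 and a triple bond between those two carbons. On the right-hand side of each reaction stands one neutral molecule, a five-membered ring of N7, N1, N3, C8 and C2. Two bonds are new in both members: N7-C2 and N3-C8. No bond is gone outright, but N7-N1 drops to a single bond and C2-C8 drops to a double bond. The changed group is bonded directly to N3 on both sides: it sits on an atom whose bonds change, at the end of the chain on the left and on the ring nitrogen bonded to C8 on the right.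

The reaction energies compared come from the single level B3LYP-D3(BJ)/def2-SVP, for the gas phase; the four numbers rest on the structures optimised at B3LYP-D3(BJ)/def2-SVP, on which the harmonic frequencies are computed at the same level; one definition serves both members: right-hand side less left-hand side, taken between the separate, relaxed molecules of the two sides; which member has the lower, that is the more negative, reaction energy is said only for differences above 1.0 kcal/mol; in the free energies the temperature is 298.15 K and each molecule is an ideal gas at 1 atm; where two molecules become one, the free motion of two is traded for vibration in one, and the entropy so lost puts the reaction energy in free energy above the electronic one.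

The trifluoroacetyl member's reaction energy in electronic energy amounts to -69.6 kcal/mol, the cyclobutyl member's to -60.1 kcal/mol: a difference of 9.5 kcal/mol, and the trifluoroacetyl member lies lower.

In free energy the reaction energy of the trifluoroacetyl member is -52.6 kcal/mol and that of the cyclobutyl member -44.2 kcal/mol: the trifluoroacetyl member is lower in reaction energy by 8.4 kcal/mol.

On paper, the cyclobutyl member's reaction forwards and the trifluoroacetyl member's backwards add up to an exchange, whose energy is the cyclobutyl member's reaction energy less the trifluoroacetyl member's.

From electronic energy to free energy, +17.0 kcal/mol is the shift of the trifluoroacetyl member's reaction energy and +15.9 kcal/mol that of the cyclobutyl member's; the difference between the two changes by 1.1 kcal/mol, from +9.5 kcal/mol to +8.4 kcal/mol.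

For this class the count runs over 570 pairs, which draw on 377 reactions: signs aside, the median is 17.1 kcal/mol for a reaction energy's shift and 0.7 kcal/mol for a difference's change, and 1.3 kcal/mol bounds the change in eight pairs out of ten; of 447 pairs with a lower member in electronic energy, that member is still the lower in free energy in 418, the other one in 1, and the call is too close in 28; this pair is part of that count.

Given a further pair from this class, the difference in free energy can be put equal to the one in electronic energy, a rule that is off by 1.3 kcal/mol or less eight times out of ten; of the 447 ranked pairs the ranking survives in 418; one reaction energy alone shifts by 17.1 kcal/mol in the median, at least double the 0.7 kcal/mol of a difference; the counts compare one setting with the other and give no verdict on the harmonic treatment.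

Held against that rule, this pair's difference changes by 1.1 kcal/mol, within the rule's 1.3 kcal/mol; and the trifluoroacetyl member keeps the lower reaction energy from electronic energy to free energy.

How often such an estimate holds was counted on some computed cases of the class; for further cases it may hold less often.

On the same geometries the more reliable ωB97M-V/def2-TZVP gives electronic reaction energies of -66.9 kcal/mol for the trifluoroacetyl member and -60.0 kcal/mol for the cyclobutyl member.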